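`c1cc([C:4]#[N+:9][S-:3])ccc1C1CC1.Cl[C:8]#[CH:1]`

Question: reading the two sides of this step from their structures, which atoms become bonded, and what stands on them? The carbon C4 of `c1cc([C:4]#[N+:9][S-:3])ccc1C1CC1` carries a phenyl ring with a cyclopropyl group para to it; C4 is triply bonded to N9, which bears a positive formal charge and is singly bonded to S3, the atom with the negative formal charge. In `Cl[C:8]#[CH:1]` the two carbons of the triple bond C8-C1 carry a chlorine on C8 and a hydrogen on C1. The right side is `Cl[c:8]1[c:4](-c2ccc(C3CC3)cc2)[n:9][s:3][cH:1]1`. As drawn, from left to right, this step is a 1,3-dipolar cycloaddition of a nitrile sulfide to an alkyne.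

The product is an isothiazole, a five-membered ring that holds one sulfur and one nitrogen as neighbours. Its ring runs from N9 to S3, on to C1, C8 and C4, and back to N9. Two bonds are new on the product side. C4-C8 forms between the carbon of the nitrile sulfide and the chlorine-bearing carbon of the alkyne, and S3-C1 forms between the sulfur and the hydrogen-bearing carbon. The drawing marks no bond as broken. C4-N9 and C8-C1, each drawn triple on the left, are ring bonds on the right, and N9 and S3 carry no formal charge there. In the product, the chlorine on C8 and the aryl group on C4 stand on neighbouring ring carbons, and C1, with its hydrogen, is the ring neighbour of S3.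

Reaction energies are differences between the separate, relaxed molecules of the two sides; electronic energies in the gas phase are used throughout; the geometries come from B3LYP-D3(BJ)/def2-SVP and stay the same at both levels. This step's reaction energy is -75.0 kcal/mol at B3LYP/def2-SVP and -83.0 kcal/mol at B3LYP-D3(BJ)/def2-SVP; the shift is -8.0 kcal/mol. Over 396 counted steps of this class, the median shift is -8.8 kcal/mol, with eight of ten between -10.6 kcal/mol and -7.0 kcal/mol; among those counted, this step lies inside that span. Given a further step of the class, take 8.8 kcal/mol off its reaction energy at B3LYP/def2-SVP to estimate the one at B3LYP-D3(BJ)/def2-SVP; 1.8 kcal/mol is the margin, as far as that span reaches from the median; such a margin covers the move from one level to the other and says nothing of the error left at the second. This step by the rule: -75.0 kcal/mol less 8.8 kcal/mol comes to -83.8 kcal/mol, where B3LYP-D3(BJ)/def2-SVP gives -83.0 kcal/mol, 0.8 kcal/mol away, inside the margin.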